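Bonds to make and break, by their labels, in `COC(OC)/[CH:7]=[S+:1]/[O-:9].C[C:6]#[C:3]Br>>COC(OC)[C@@H:7]1[S:1][O:9][C:6](C)=[C:3]1Br`. The step drawn here, read from left to right, is a 1,3-dipolar cycloaddition of a sulfine (a thiocarbonyl oxide) to an alkyne.

Start with the two molecules. One is the sulfine `COC(/[CH:7]=[S+:1]/[O-:9])OC`: C7 is double-bonded to S1, and S1 carries O9. As drawn, S1 has the formal positive charge and O9 the formal negative charge, with a single bond between these two atoms. C7 bears one hydrogen and a dimethoxymethyl group. So the three-atom unit C7, S1, O9 has carbon at one end and oxygen at the other. The other molecule is the alkyne `C[C:6]#[C:3]Br`, with a triple bond between C6 and C3. C6 bears a methyl group and C3 bears a bromine atom, so neither alkyne carbon has a hydrogen on it.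

Now the changes. Two bonds form, both between the two molecules. C7-C3 forms, joining the carbon end of the sulfine to the bromine-bearing alkyne carbon. O9-C6 forms, joining the oxygen end to the methyl-bearing alkyne carbon. Nothing breaks outright in the drawing. C7-S1 drops to a single bond, and C3-C6 drops to a double bond. At the saddle point, the reacting atoms C7, S1, O9, C6 and C3 form a ring of five atoms.

The product `COC(OC)[C@@H:7]1[S:1][O:9][C:6](C)=[C:3]1Br` has a new five-membered ring and no formal charges: S1 is bonded to C7 and O9, O9 is bonded to C6, C7 is a stereocentre as drawn and keeps its hydrogen and dimethoxymethyl group, and the ring's double bond joins C6, with its methyl group, to C3, with its bromine atom.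

In this class two molecules meet at the saddle point; level, geometries and harmonic frequencies: B3LYP-D3(BJ)/def2-SVP, gas phase; both barriers count from the separated molecules. Vibrations keep half a quantum each even at absolute zero: the zero-point energy; its change on the way to the saddle point goes into the barrier. The barrier goes from 9.0 kcal/mol in electronic energy to 10.0 kcal/mol with zero-point energy: by +1.0 kcal/mol. 615 reactions counted for the class: a median correction of +1.0 kcal/mol, four in five between +0.7 kcal/mol and +1.3 kcal/mol. Adding 1.0 kcal/mol to the electronic barrier of each of these reactions gave the one with zero-point energy to within 0.3 kcal/mol in at least four cases in five: the margin to keep. Here: 9.0 kcal/mol plus 1.0 kcal/mol makes 10.0 kcal/mol, against 10.0 kcal/mol computed: 0.0 kcal/mol apart, inside the margin. The def2-SVP basis is too small for the bonds of oxidised sulfur. On the same geometries the more reliable ωB97M-V/def2-TZVP gives this step an electronic barrier of 20.3 kcal/mol.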